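The forecaster had before it the two drawn structures, the bonds that change, and the level and medium of the calculation; no energy, length or bond order was available to it. The reactant `C=[C:2]1[CH:3]=[C:5]1[C-:8]=[NH2+:4]` is a three-membered ring of C2, C3 and C5. C2 carries an exocyclic methylene group, and C5 carries the formally anionic carbon C8, which is joined in turn to the formally cationic nitrogen N4. The product `C=[C:2]=[CH:3][C:5]#[C:8][NH2:4]` is an open chain without formal charges. As drawn, C5-C2 breaks, C8-C5 rises to a triple bond, N4-C8 drops to a single bond, C3-C5 drops to a single bond and C3-C2 rises to a double bond.

From these structures the forecaster reasoned that the electron pair on C8 would feed the growing triple bond from the start of the stretch, so that the cleavage should need no build-up of charge. It reasoned further that opening the small ring and cancelling the formal charges should release much energy. The forecaster concluded that the barrier should be small. It argued that a step releasing so much energy should have a transition state close to the reactant, and it expected the ring bond there to be stretched only some way beyond its ring value.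

The geometry comes first. In the optimised reactant the ring bond shows a C5-C2 distance of 1.48 Å at the reactant end of the path, and the saddle point has a C5-C2 distance of 1.74 Å at the transition state. On this length, the forecast of 1.88 Å for C5-C2 was 0.14 Å too long, which counts as a hit. The reacting atoms form a ring of three atoms at the saddle point, which is marked by a single imaginary frequency of 571i cm-1, and the path runs in one stage.

How the electrons have moved at that point is a matter of bond orders, and a convention is needed for them: bond orders are Wiberg bond orders in the IAO basis and charges are IAO charges, at B3LYP-D3(BJ)/def2-SVP. The breaking bond retains a C5-C2 bond order of 0.55 at the transition state. Along the side chain the calculation finds a C8-C5 bond order of 1.91 and an N4-C8 bond order of 1.42. Within what was the ring there are a C3-C5 bond order of 1.27 and a C3-C2 bond order of 1.43. The charges on the two ends of the breaking bond can be followed as well. One end is C5 with a charge of 0.00 e at the reactant end of the path, the same atom then being C5 with a charge of -0.04 e at the transition state. The other end is C2 with a charge of 0.07 e at the reactant end of the path, and then C2 with a charge of 0.12 e at the transition state. C5-C2 has covered 42% of the way to its product bond order. As to where the saddle point lies along the path, the blind forecast that the transition state would be early does not hold: the transition state is central.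

The energies remain, and they too need a convention: unless something else is named, an energy here is an electronic energy at ωB97M-V/def2-TZVP on geometries from B3LYP-D3(BJ)/def2-SVP in the gas phase, and a barrier is counted from the minimum at the reactant end of the path. For the step as a whole the computed result is a -29.4 kcal/mol reaction energy in electronic energy between the minima at the two ends of the path at ωB97M-V/def2-TZVP//B3LYP-D3(BJ)/def2-SVP in the gas phase. The climb to the saddle point is a barrier in electronic energy above the minimum at the reactant end of the path at ωB97M-V/def2-TZVP//B3LYP-D3(BJ)/def2-SVP in the gas phase that comes to 13.3 kcal/mol. The blind forecast of 9.0 kcal/mol for the barrier in electronic energy above the minimum at the reactant end of the path at ωB97M-V/def2-TZVP//B3LYP-D3(BJ)/def2-SVP in the gas phase was 4.3 kcal/mol too low.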